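`C/[N:5]=[CH:6]/[CH:7]=[C:3](/C(F)F)[O:9][SiH:4](C)C>>C[N:5](/[CH:6]=[CH:7]\[C:3](C(F)F)=[O:9])[SiH:4](C)C` and `CC/[C:3](=[CH:7]/[CH:6]=[N:5]/C)[O:9][SiH:4](C)C>>CC[C:3](/[CH:7]=[CH:6]\[N:5](C)[SiH:4](C)C)=[O:9]`.

Read from left to right, both reactions drawn here are of one class: each is a 1,5-shift of a silyl group from oxygen to nitrogen.

Same in both: an open chain N5, C6, C7, C3, O9, with a methyl group on N5 and a silyl group on O9. The silicon, Si4, carries two methyl groups and one hydrogen. In each reactant N5 is double-bonded to C6, C6 single-bonded to C7, C7 double-bonded to C3, and C3 single-bonded to O9, so an imine is joined through C6 to a silyl enol ether.

Bond changes, identical for the two reactions: N5-Si4 forms and O9-Si4 breaks. In the same step N5-C6 drops to a single bond, C6-C7 rises to a double bond, C7-C3 drops to a single bond, and C3-O9 rises to a double bond.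

The one change between the reactions is the group on C3: the difluoromethyl member has a difluoromethyl group there, with its two fluorines on the carbon attached to C3, and the ethyl member has an ethyl group, attached through its methylene carbon. C3 is bonded directly to O9, the atom that loses the silicon, and lies three bonds from N5, the atom that takes it up.

Each product is a ketone with C3 as its carbonyl carbon, and C6-C7 links that carbonyl to N5, which now bears its methyl group and Si4.

A gap is called only where it is larger than 1.0 kcal/mol; every barrier below is an electronic energy at B3LYP-D3(BJ)/def2-SVP; both media use one set of geometries, optimised in the gas phase; a barrier means, for both members, the height above the reactant at its lowest located minimum.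

The barriers in the gas phase are 4.4 kcal/mol for the difluoromethyl member and 2.8 kcal/mol for the ethyl member, a gap of 1.6 kcal/mol with the ethyl member as the lower.

In a conductor-like polarizable continuum model of toluene one finds a barrier of 3.7 kcal/mol for the difluoromethyl member and of 2.0 kcal/mol for the ethyl member, a gap of 1.7 kcal/mol with the ethyl member as the lower.

With the change of medium the difluoromethyl member's barrier moves by -0.7 kcal/mol and the ethyl member's by -0.8 kcal/mol; the ethyl member's barrier less the difluoromethyl member's makes a gap of -1.6 kcal/mol before the change and of -1.7 kcal/mol after, a move of 0.1 kcal/mol.

For the 64 pairs counted in this class, which 57 reactions make up, 0.6 kcal/mol is the median size of a barrier's move and 0.8 kcal/mol that of a gap's; eight of ten gaps move by 1.3 kcal/mol or less; the order that is called in the gas phase, in 38 pairs, stands in the conductor-like model of toluene in 32, is turned round in none and is too close to call in 6; the class's count takes in this pair too.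

Turning to a further pair of the class, the gap in the conductor-like model of toluene is usually found within 1.3 kcal/mol of the gap in the gas phase; a barrier by itself moves by 0.6 kcal/mol in the median, no further than a gap (0.8 kcal/mol); what is counted is what the change of medium does to a pair's gap, not the error of the continuum model.

The gap of this pair moves by 0.1 kcal/mol, which lies within the 1.3 kcal/mol that covers eight cases of ten; and the order stands: the lower barrier is the ethyl member's in the gas phase and in the conductor-like model of toluene.

How often such an estimate holds was counted on some computed cases of the class; for further cases it may hold less often.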